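`N#CC[C:2](CC#N)=[C:8]=O.C[C:4]#[CH:3]>>C[C:4]1=[CH:3][C:8](=O)[C:2]1(CC#N)CC#N`

`CO[C:2](OC)=[C:8]=O.C[C:4]#[CH:3]>>CO[C:2]1(OC)[C:8](=O)[CH:3]=[C:4]1C`

Read from left to right, both reactions drawn here are of one class: each is a [2+2] cycloaddition of a ketene with an alkyne to a cyclobutenone.

In the cyanomethyl member and the methoxy member alike, the partner of the ketene is the alkyne `[CH:3]#[C:4]C`, with a hydrogen on C3 and a methyl group on C4. Alike too is the reacting unit of the ketene: C2 is doubly bonded to C8, and C8 is doubly bonded to an oxygen atom. The ketene of the cyanomethyl member is `N#CC[C:2](=[C:8]=O)CC#N`; that of the methoxy member is `CO[C:2](=[C:8]=O)OC`. In both reactions C2-C4 forms and C8-C3 forms. No pair of atoms loses its connection as drawn: C2-C8 drops to a single bond, and C3-C4 drops from a triple to a double bond. The one group that is changed stands directly on C2, an atom that gains a bond, and it stands there twice. The cyanomethyl member joins C2 to the methylene carbon of each cyanomethyl group, with the cyano group beyond it; the methoxy member joins C2 to the oxygen of each methoxy group. The products are `C[C:4]1=[CH:3][C:8](=O)[C:2]1(CC#N)CC#N` and `CO[C:2]1(OC)[C:8](=O)[CH:3]=[C:4]1C`, in the order of the members. Each holds a four-membered ring with one carbon-carbon double bond and one ketone group. In that ring, C2 carries both changed groups, C8 the ketone oxygen, C3 a hydrogen and C4 the methyl group.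

All barriers here are electronic energies from one level, B3LYP-D3(BJ)/def2-SVP; one set of geometries, from the gas phase, serves both media; for either member a barrier is the height above the separated molecules; a gap is called only where it is larger than 1.0 kcal/mol. In the gas phase the calculation gives 16.7 kcal/mol for the cyanomethyl member and 6.7 kcal/mol for the methoxy member; the gap is 10.0 kcal/mol, and the lower barrier is the methoxy member's. The cyanomethyl member's barrier stands at 15.7 kcal/mol and the methoxy member's at 6.7 kcal/mol in a conductor-like polarizable continuum model of toluene: the methoxy member has the lower barrier, by 9.0 kcal/mol. From the gas phase to the conductor-like model of toluene the cyanomethyl member's barrier moves by -1.0 kcal/mol and the methoxy member's by 0.0 kcal/mol; with its sign, as the methoxy member's barrier less the cyanomethyl member's, the gap reads -10.0 kcal/mol and then -9.0 kcal/mol: a move of 1.0 kcal/mol. Over 66 counted pairs, made of 59 reactions of this class, 0.8 kcal/mol is the median size of a barrier's move and 0.3 kcal/mol that of a gap's; eight of ten gaps move by 0.8 kcal/mol or less; of the 57 pairs whose gap is called in the gas phase, the order in the conductor-like model of toluene is the same in 56, the reverse in none and too close to call in 1; this pair is among those counted. With a further pair of the class in view, the gap in the gas phase stands for the gap in the conductor-like model of toluene, give or take 0.8 kcal/mol in eight cases of ten; a single barrier is another matter: its median move, 0.8 kcal/mol, is at least twice the gap's, 0.3 kcal/mol; what is counted is what the change of medium does to a pair's gap, not the error of the continuum model. Here the gap moves by 1.0 kcal/mol, which is beyond the allowance of 0.8 kcal/mol; the methoxy member has the lower barrier in the gas phase and in the conductor-like model of toluene alike: the order holds.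

How often such an estimate holds was counted on some computed cases of the class; for further cases it may hold less often.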